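How high is the barrier of the single step `c1c(-c2ccncc2)cc2c([n:9]1)cc(OC)c(c2OC)OC.[CH2:3](C=C)[Br:5]>>c1c2c(c(OC)c(c1OC)OC)cc(-c1ccncc1)c[n+:9]2[CH2:3]C=C.[Br-:5]`? As drawn, the step is a displacement of halide from an alkyl halide by a pyridine-type nitrogen.

The drawing comes first. The substrate is built from two fused six-membered rings. One of these rings carries three methoxy groups on adjacent carbons, and the other, which holds the ring nitrogen, carries a pyridyl group. N9 is bonded to two ring carbons and bears no substituent. C3 of the allyl bromide is a methylene carbon, joined to a vinyl group on one side and to Br5 on the other. In the product, N9 carries the allyl group and a formal positive charge, and Br5 is a bromide ion. So N9-C3 forms and C3-Br5 breaks. The nitrogen of the pyridyl group keeps its bonds as drawn.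

Two distances mark the outer pictures: a C3-Br5 distance of 1.96 Å at the reactant end of the path and an N9-C3 distance of 1.48 Å at the product end of the path. What separates N9, C3 and Br5 at the transition state, and what angle do the three atoms make? The computed structure shows N9-C3 of length 1.94 Å and C3-Br5 at 2.57 Å in the transition structure, with N9-C3-Br5 at 168° at the saddle.

Distances between different pairs of atoms leave a further question open: how much bonding does each of the two contacts carry there? For this, bond orders (Wiberg) and charges were computed with GFN2-xTB. The structure shows an N9-C3 bond order of 0.38 at the transition state and a C3-Br5 bond order of 0.43.

Which partner supplies the electrons for the new bond? In the calculation, the substrate has given up charge at the saddle point, and the allyl bromide has taken up charge at the transition state.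

That leaves the opening question, on the energy. Here, the measure is gas-phase electronic energy, from the partners' complex, if nothing else is said. The origin of the coordinates and energies is OrbMol v2 (a neural network potential). The calculation gives this step a 32.1 kcal/mol barrier. The path was followed from a single starting conformer. The potential approximates ωB97M-V in def2-TZVPD.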